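Let us begin with what sits on the reacting atoms in the step on the board: `Clc1ccccc1[C:5]#[N+:1][O-:9].[CH:2]#[CH:8]>>Clc1ccccc1-[c:5]1[n:1][o:9][cH:8][cH:2]1`. On the left, C5 carries a benzene ring, and the ring carbon next to the point of attachment bears a chlorine. C5 is triply bonded to N1, which has a formal positive charge, and N1 holds O9, which has a formal negative charge. In the partner, C2 and C8 are joined by a triple bond, and each of these two carbons carries one hydrogen and no other group.

Now we read across to the right-hand side. C5 is bonded to C2 and O9 to C8, so two bonds form, and the chain C5, N1, O9 is closed with C8 and C2 into a five-membered ring. The chlorinated benzene ring stays on C5 in the drawn product.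

The step drawn here, read from left to right, is a 1,3-dipolar cycloaddition of a nitrile oxide to an alkyne.

We have one set of structures for this step, the saddle point and the minima on both sides, all optimised at B3LYP-D3(BJ)/def2-SVP. At the saddle point the reacting atoms form a ring of five atoms. Every other level we discuss today is a single point on those same structures. Two questions are open on the board. How high is the barrier? And how far does that number differ from one level to the next, with the structures left untouched?

Unless something else is named, barriers are counted from the separated molecules and given in electronic energy, in the gas phase, at B3LYP-D3(BJ)/def2-SVP. The calculation gives a 10.8 kcal/mol barrier at B3LYP-D3(BJ)/def2-SVP in the gas phase, in electronic energy, above the separated molecules. For the step as a whole, we have a reaction energy of -81.5 kcal/mol at B3LYP-D3(BJ)/def2-SVP in the gas phase, in electronic energy, between the separate, relaxed molecules of the two sides.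

Let us take the functionals in turn. What becomes of the barrier with the first of them? The same saddle point now has a 16.3 kcal/mol barrier at M06-2X/6-311+G(d,p)//B3LYP-D3(BJ)/def2-SVP in the gas phase, in electronic energy, above the separated molecules. From B3LYP-D3(BJ)/def2-SVP to M06-2X/6-311+G(d,p)//B3LYP-D3(BJ)/def2-SVP the barrier, counted from the separated molecules, rises by 5.5 kcal/mol; both barriers are in electronic energy in the gas phase. The whole step comes to a reaction energy of -81.4 kcal/mol at M06-2X/6-311+G(d,p)//B3LYP-D3(BJ)/def2-SVP in the gas phase, in electronic energy, between the separate, relaxed molecules of the two sides.

Next we change the functional and keep that basis set. What do we write down for this one? The saddle point stands at a 15.9 kcal/mol barrier at ωB97X-D/6-311+G(d,p)//B3LYP-D3(BJ)/def2-SVP in the gas phase, in electronic energy, above the separated molecules. From B3LYP-D3(BJ)/def2-SVP to ωB97X-D/6-311+G(d,p)//B3LYP-D3(BJ)/def2-SVP the barrier, counted from the separated molecules, rises by 5.1 kcal/mol; both barriers are in electronic energy in the gas phase. For the whole step, we note a reaction energy of -81.8 kcal/mol at ωB97X-D/6-311+G(d,p)//B3LYP-D3(BJ)/def2-SVP in the gas phase, in electronic energy, between the separate, relaxed molecules of the two sides.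

One entry remains, where we keep this functional and change the basis set. What goes on the board for it? The saddle point stands at a 14.6 kcal/mol barrier at ωB97X-D/def2-SVP//B3LYP-D3(BJ)/def2-SVP in the gas phase, in electronic energy, above the separated molecules. The whole step comes out with a reaction energy of -87.6 kcal/mol at ωB97X-D/def2-SVP//B3LYP-D3(BJ)/def2-SVP in the gas phase, in electronic energy, between the separate, relaxed molecules of the two sides. From B3LYP-D3(BJ)/def2-SVP to ωB97X-D/def2-SVP//B3LYP-D3(BJ)/def2-SVP the barrier, counted from the separated molecules, rises by 3.8 kcal/mol; both barriers are in electronic energy in the gas phase.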